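How far along its path does the saddle point of this step lie, and does that go with its class: `FC(F)(F)/[C:4](=[CH:6]/[C:2](c1ccoc1)=[O:9])[O:5][SiH3:8]>>FC(F)(F)[C:4](/[CH:6]=[C:2](/c1ccoc1)[O:9][SiH3:8])=[O:5]`?

Take the bonds that have to be made and broken. O9-Si8 forms and O5-Si8 breaks, so the silicon atom Si8 exchanges one oxygen partner for another. The step drawn here, read from left to right, is a 1,5-shift of a silyl group between the two oxygens of a silyl enol ether of a 1,3-dicarbonyl compound.

Now walk along the skeleton as drawn. O5 sits on C4, C4 is joined to C6, C6 is joined to C2, and C2 carries O9. This one chain links the oxygen that gives up the silyl group to the oxygen that takes it up.

Look at the left side of the arrow. A double bond joins C4 and C6, O5 is singly bonded to C4 and holds the silyl group, and C2 is a carbonyl carbon with O9 as its oxygen. On the right side the two ends have exchanged roles. A double bond joins C2 and C6, O9 is singly bonded to C2 and holds the silyl group, and C4 is a carbonyl carbon with O5 as its oxygen. Read across the arrow, C4-O5 rises to a double bond and C2-C6 rises to a double bond. C6-C4 drops to a single bond, and O9-C2 drops to a single bond.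

Next, what does each atom of the chain carry? C4 bears a trifluoromethyl group. C2 bears a furan ring of five atoms, four carbons and one oxygen, attached through a ring carbon that is not directly bonded to the ring oxygen. C6 carries one hydrogen atom. Si8 carries three hydrogen atoms and no other group.

These groups stay where they are across the arrow, so the reactant and the product are isomers. In the reactant the carbonyl group stands beside the furan ring, and the silyl group is on the oxygen at the carbon with the trifluoromethyl group. In the product the carbonyl group stands beside the trifluoromethyl group, and the silyl group is on the oxygen at the carbon with the furan ring.

How far a bond has come means the share that it has made of its change in Wiberg bond order between the path's two ends; energies are electronic, at B3LYP-D3(BJ)/def2-SVP, in the gas phase, counted from the minimum at the reactant end of the path. This step's barrier is 5.7 kcal/mol and its reaction energy 0.0 kcal/mol. The saddle point has O9-Si8 at 1.91 Å (bond order 0.47) and O5-Si8 at 1.91 Å (bond order 0.46). There the two forming and breaking bonds have come 50% of their way on the mean; in its class, 49 steps computed alike, the median is 50% and eight of ten lie between 49% and 50%: this step lies at the upper edge of that span, within a point of its end. Up to a reaction energy of +0.7 kcal/mol, their median, these steps make up the less uphill half, with saddle points at a median of 50%; the other half at 50%: within a point of each other: in this class the two halves do not part; this step is of the less uphill half. Over 167 classes computed alike the classes' saddle points lie at a median of 26% in the most downhill third of the classes, by their median reaction energies (-107.9 kcal/mol to -35.0 kcal/mol), of 39% in the middle third and of 51% in the third at the uphill end (-7.8 kcal/mol to +38.4 kcal/mol); this step's class, at +0.7 kcal/mol, stands in the last third; for related steps textbooks know this direction, the more downhill the earlier the saddle point, as the Hammond postulate. On a next step of this step's class allow for one point to either side of the class's median: eight of ten or more of its steps lie within that.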